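The case turns on what sits at the ends of two small molecules. In `C/[N+:1]([CH2-:2])=[CH:3]/c1ccc(F)cc1` the formally positive N1 bears a methyl group and stands between two carbons. C2 is a bare methylene end with a formal negative charge, whereas C3 carries one hydrogen and the fluorophenyl ring. In `CS[C:4]#[CH:7]` the two carbons of the triple bond are also unlike: C4 bears the methylthio group and C7 bears only hydrogen. Each molecule thus offers a substituted and an unsubstituted carbon, and the two can meet in two orientations.

The path named substituted carbon at unsubstituted carbon is drawn as `C/[N+:1]([CH2-:2])=[CH:3]/c1ccc(F)cc1.CS[C:4]#[CH:7]>>CS[C:4]1=[CH:7][C@@H:3](c2ccc(F)cc2)[N:1](C)[CH2:2]1`. Here C3-C7 and C2-C4 form, and the product is `CSC1=C[C@@H](c2ccc(F)cc2)N(C)C1`. The path named substituted carbon at substituted carbon is drawn as `C/[N+:1]([CH2-:2])=[CH:3]/c1ccc(F)cc1.CS[C:4]#[CH:7]>>CS[C:4]1=[CH:7][CH2:2][N:1](C)[C@@H:3]1c1ccc(F)cc1`. Here C3-C4 and C2-C7 form, and the product is `CS[C:4]1=[CH:7][CH2:2][N:1](C)[C@@H:3]1c1ccc(F)cc1`. Both products contain a five-membered ring built from N1, C2, C3, C4 and C7. In both, C3-N1 drops to a single bond, the triple bond between C4 and C7 becomes a double bond, and the formal charges are gone. The drawings differ in what is joined to what: one places C3 on the hydrogen-bearing C7, the other on the sulfur-bearing C4.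

From these structures the forecaster reasoned that the fluorophenyl ring would draw density away from C3 and leave C2 as the stronger nucleophilic end. It reasoned that the methylthio group would polarise the triple bond and make C7 the natural site of attack, mistaking C7 for the electrophilic end when this π donor makes it the nucleophilic one. On that premise the forecaster expected that pairing C2 with C7 would give the better electronic match. Bringing the aryl-bearing C3 next to the sulfur-bearing C4 should carry a penalty, and the forecaster judged that this penalty would weigh less than the electronic match. The forecaster expected that the path named substituted carbon at substituted carbon would have the lower barrier.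

Unless something else is named, an energy here is an electronic energy at ωB97M-V/def2-TZVP on geometries from B3LYP-D3(BJ)/def2-SVP in the gas phase, and a barrier is counted from the separated molecules. The blind forecast that the substituted carbon at substituted carbon path would have the lower barrier does not hold: the barrier in electronic energy above the separated molecules at ωB97M-V/def2-TZVP//B3LYP-D3(BJ)/def2-SVP in the gas phase on the substituted carbon at unsubstituted carbon path, -1.6 kcal/mol, and that on the substituted carbon at substituted carbon path, -1.5 kcal/mol, are about the same.

The two saddle points can now be taken in turn. In each of them the reacting atoms form a ring of five atoms. The bond orders are of Wiberg's kind, in the IAO basis, at B3LYP-D3(BJ)/def2-SVP.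

Begin with the path that makes C3-C7 and C2-C4. C3-C7 at the transition state of the substituted carbon at unsubstituted carbon path, 2.44 Å, is shorter than C2-C4, 2.49 Å. C3-C7 has made 20% of its change in bond order at the transition state of the substituted carbon at unsubstituted carbon path, and C2-C4 has made 18% of its change in bond order. C3-C7 and C2-C4 are about equally far along at the transition state of the substituted carbon at unsubstituted carbon path.

The other path makes C3-C4 and C2-C7. C2-C7 at the transition state of the substituted carbon at substituted carbon path, 2.37 Å, is shorter than C3-C4, 2.68 Å. C3-C4 has made 13% of its change in bond order at the transition state of the substituted carbon at substituted carbon path, and C2-C7 has made 22% of its change in bond order. On the position of the two saddle points along their paths, the transition state is early in both paths.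

Set directly side by side, the barrier in electronic energy above the separated molecules at ωB97M-V/def2-TZVP//B3LYP-D3(BJ)/def2-SVP in the gas phase of the substituted carbon at substituted carbon path and that of the substituted carbon at unsubstituted carbon path lie 0.1 kcal/mol apart, which counts as about the same. The substituted carbon at unsubstituted carbon path and the substituted carbon at substituted carbon path lie too close to name a winner.

Now the two products. The reaction energy in electronic energy between the separate, relaxed molecules of the two sides at ωB97M-V/def2-TZVP//B3LYP-D3(BJ)/def2-SVP in the gas phase on the substituted carbon at unsubstituted carbon path, -88.6 kcal/mol, and that on the substituted carbon at substituted carbon path, -88.8 kcal/mol, are about the same.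

The same pair of saddle points also has energies at the level that produced their geometries. The barrier in electronic energy above the separated molecules at B3LYP-D3(BJ)/def2-SVP in the gas phase on the substituted carbon at unsubstituted carbon path, -3.5 kcal/mol, and that on the substituted carbon at substituted carbon path, -4.2 kcal/mol, are about the same.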